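We start at the reactant end of the path, before any bond has started to change. The step as drawn is `C1CCN([C:1]([CH2:8][CH2:6][CH:3]=[CH2:2])=[CH2:7])C1>>C1CCN([C:1](=[CH2:8])[CH2:7][CH2:2][CH:3]=[CH2:6])C1`.

The step drawn here, read from left to right, is a Cope rearrangement.

What is the molecule at this end? Its centre is C1, a carbon with three partners: a ring nitrogen, the methylene end C7 joined by a double bond, and the methylene C8 joined by a single bond. The nitrogen belongs to a saturated ring of five atoms, four carbons and the nitrogen itself, and it carries no hydrogen. From C8 the chain runs to another methylene, C6, then to the methine C3, and C3 is joined by a double bond to the methylene end C2. Read along its length, the reacting part is a chain of six carbons, C7, C1, C8, C6, C3, C2, with a double bond at each end of it and a single bond, C6-C8, in its middle.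

Which bonds change? One bond forms and one breaks. The new bond C2-C7 forms between the two methylene ends of the chain. C6-C8 breaks in the same step. The double bonds move with them: C3-C6 rises to a double bond and C8-C1 rises to a double bond, while C2-C3 drops to a single bond and C1-C7 drops to a single bond. At the saddle point the reacting atoms form a ring of six atoms, in a chair shape.

What stands at the product end? C1 still bears the ring nitrogen, and it now has a double bond to the methylene end C8 and a single bond to C7. From C7 the chain runs through C2 to the methine C3, and C3 carries the methylene end C6 by a double bond. Drawn plain, both ends of the path are one and the same molecule, `C=CCCC(=C)N1CCCC1`, and the labels alone tell them apart.

What do the reacting atoms carry? C2, C6, C7 and C8 each bear two hydrogens, and C3 bears one. C1 bears the ring nitrogen, which stands next to the reacting atoms as the one group on them besides hydrogen.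

How far a bond has come means the share that it has made of its change in Wiberg bond order between the path's two ends; energies are electronic, at B3LYP-D3(BJ)/def2-SVP, in the gas phase, counted from the minimum at the reactant end of the path. The barrier comes to 31.1 kcal/mol, the reaction energy to -0.2 kcal/mol. At the saddle point C2-C7 measures 1.80 Å (bond order 0.67) and C6-C8 measures 1.81 Å (bond order 0.67). There the two forming and breaking bonds have come 50% of their way on the mean; in its class, 509 steps computed alike, the median is 49% and eight of ten lie between 47% and 53%: this step lies inside that span. These steps split at their median reaction energy, -2.0 kcal/mol: the half with the lower reaction energies has its saddle points at a median of 48%, the other half at 50%: in this class the bonds have come less far at the saddle points of the steps with the lower reaction energies; this step is of the half with the higher reaction energies. Taken class by class, 87 classes computed alike: the classes' saddle points lie at a median of 27% in the third with the most downhill median reaction energies (-107.9 kcal/mol to -31.5 kcal/mol), 39% in the middle third, 51% in the third at the uphill end (-9.5 kcal/mol to +39.7 kcal/mol); this step's class, at -2.0 kcal/mol, belongs to the last third; for related steps textbooks know this direction, the more downhill the earlier the saddle point, as the Hammond postulate. On a next step of this step's class allow for 4 points to either side of the class's median: eight of ten or more of its steps lie within that; less far the lower that next step's reaction energy.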